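Reading the drawing for what sits at the reacting atoms: `FC(F)(F)O[CH2:8][C:4]([CH:5]=[N+:7]=[N-:2])=[O:6]>>[N:2]#[N:7].FC(F)(F)O[CH2:8][CH:5]=[C:4]=[O:6]`. As drawn, from left to right, this step is a Wolff rearrangement. C5 carries one hydrogen and the diazo group, bound through N7, which has the formal positive charge, while the terminal N2 has the formal negative charge. C4 next door is a ketone carbon, double-bonded to O6. C8, on the other side of C4, is a methylene carbon that carries the oxygen of the trifluoromethoxy group. The left side is this one diazo ketone; the right side is two molecules. One is dinitrogen, made of N7 and N2 alone, drawn with a triple bond between them and no formal charges. The other is a ketene, with O6 double-bonded to C4, C4 double-bonded to C5, and C5 bonded to C8. On the product side, C8-C5 is the new bond. C8-C4 is lost, and C5-N7 is lost too. C8 passes from C4 to C5, the neighbouring carbon. C4-C5, a single bond in the diazo ketone, rises to a double bond. C4 is left with just two neighbours, C5 and O6. The comparison is of electronic energies in the gas phase; a reaction energy is the difference between the separate, relaxed molecules of the two sides; both levels are run on one set of geometries, from B3LYP-D3(BJ)/def2-SVP. This step's reaction energy reads -23.4 kcal/mol at B3LYP-D3(BJ)/def2-SVP and -34.6 kcal/mol at ωB97M-V/def2-TZVP: the reaction energy shifts by -11.2 kcal/mol. Over 110 counted steps of this class, the shift has its median at -11.2 kcal/mol; -12.1 kcal/mol to -10.9 kcal/mol holds eight of ten; among those counted, this step lies inside that span. As to a further step of the class, take 11.2 kcal/mol off the value at B3LYP-D3(BJ)/def2-SVP, and the result estimates its reaction energy at ωB97M-V/def2-TZVP, usually to within 0.9 kcal/mol, that span's farthest reach from its median; it is the shift's spread that the margin measures: how near either level comes to the true value is another matter. Worked on this step, -23.4 kcal/mol less 11.2 kcal/mol makes -34.6 kcal/mol: the value at ωB97M-V/def2-TZVP, to the tenth.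

How often such an estimate holds was counted on some computed cases of the class; for further cases it may hold less often.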